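Read the two partners as drawn. The diene `F[C:6]([CH:9]=[CH2:5])=[CH2:3]` carries a fluorine on C6, an inner carbon, and both of its ends, C3 and C5, are plain methylene groups. In the alkene partner `O=C/[CH:4]=[CH:7]/c1ccco1` the aldehyde group sits on C4 and a furan ring on C7, on opposite sides of the double bond.

Which bonds must change? C5-C7 forms and C3-C4 forms, and a ring of six carbons results, `O=C[C@H:4]1[CH2:3][C:6](F)=[CH:9][CH2:5][C@@H:7]1c1ccco1`. C5-C9, C6-C3 and C7-C4 each drop to a single bond, while C9-C6 rises to a double bond that keeps the fluorine. At the saddle point the reacting atoms make a ring of six atoms, in the exo shape and with the s-cis arrangement.

How high would one place the climb from the structures alone? The forecaster reasoned that the aldehyde group activates the alkene partner. It reasoned that joining C3, next to the fluorinated carbon, to C4 should add to the barrier. The forecaster thought that the furan ring would help at C7 and would also resist bond formation there. The exo approach was expected to cost something extra. For the energy released, the forecaster argued that turning two pi bonds into two sigma bonds should make the step strongly exothermic, and it reasoned that the loss of conjugation in the alkene partner would take something away from that.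

A convention comes before any value: energies are given in electronic energy at ωB97M-V/def2-TZVP//B3LYP-D3(BJ)/def2-SVP in the gas phase, unless something else is named, and a barrier is counted from the separated molecules. For this saddle point the calculation finds a barrier in electronic energy above the separated molecules at ωB97M-V/def2-TZVP//B3LYP-D3(BJ)/def2-SVP in the gas phase that comes to 20.8 kcal/mol. On the height of the climb, the blind forecast of 19.5 kcal/mol for the barrier in electronic energy above the separated molecules at ωB97M-V/def2-TZVP//B3LYP-D3(BJ)/def2-SVP in the gas phase came out 1.3 kcal/mol too low, which counts as a hit. The blind forecast of -36.0 kcal/mol for the reaction energy in electronic energy between the separate, relaxed molecules of the two sides at ωB97M-V/def2-TZVP//B3LYP-D3(BJ)/def2-SVP in the gas phase came out 4.8 kcal/mol too high.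

What does the zero-point energy do? Here going from electronic energy to electronic energy with zero-point energy at B3LYP-D3(BJ)/def2-SVP in the gas phase raises the barrier, counted from the separated molecules, by 1.5 kcal/mol.

The enthalpy of activation is the difference in enthalpy between the transition state and the reactants, the electronic energy with zero-point and thermal terms added. For this step going from electronic energy to enthalpy at B3LYP-D3(BJ)/def2-SVP in the gas phase moves the barrier, counted from the separated molecules, by 0.8 kcal/mol, which counts as about the same.

What of the free energy? In the harmonic treatment going from electronic energy to free energy (harmonic, 1 atm) at B3LYP-D3(BJ)/def2-SVP in the gas phase raises the barrier, counted from the separated molecules, by 14.7 kcal/mol. With the low modes treated after Grimme, going from electronic energy to free energy (low modes after Grimme, 1 atm) at B3LYP-D3(BJ)/def2-SVP in the gas phase raises the barrier, counted from the separated molecules, by 15.4 kcal/mol.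

Which value belongs to the other standard state? The same saddle point then has a barrier in free energy (harmonic, 1 M) above the separated molecules at ωB97M-V/def2-TZVP//B3LYP-D3(BJ)/def2-SVP in the gas phase that comes to 33.7 kcal/mol.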